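Start with what sits where: a vinyl group and a methyl group share one ring carbon, a dimethylamino group stands on the other ring carbon, and the ring nitrogen bears nothing at all. The step as drawn is `C=[CH:2][C:6]1(C)[N:1]=[C:9]1N(C)C>>C=[CH:2][C:9]1(N(C)C)[N:1]=[C:6]1C`. Its class: steps of two public data sets, computed anew, in which bonds between the same elements form, break and change their order in the same pattern.

The reactant has one ring, and it is three-membered: two carbons and one nitrogen. Labels, for my own later use: C6 is the saturated ring carbon, with four single bonds, to the methyl carbon, to C2, to N1 and to C9. C9 is the other ring carbon, double-bonded to N1, and it carries the dimethylamino group through that group's nitrogen. C2 is the inner carbon of the vinyl group, the one with a hydrogen on it, and the methylene end of that group stays outside the bond changes. Neither molecule has a formal charge anywhere.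

Now the changes, all in the same step. C9-C2 forms and C6-C2 breaks, and the vinyl group ends up on the other ring carbon. Inside the ring, C6-N1 rises to a double bond and C9-N1 drops to a single bond. The carbon-carbon bond of the ring is drawn single on both sides, and the vinyl double bond is drawn the same on both sides too. The product is again a three-membered ring with the same three ring atoms. What is new in it: C9 is the saturated ring carbon now, bearing the vinyl and dimethylamino groups on one centre, and C6 is the double-bonded ring carbon, with the methyl group as its one substituent.

The geometries come from B3LYP-D3(BJ)/def2-SVP; the barriers, electronic energies in the gas phase, count from the minimum at the reactant end of the path. +0.1 kcal/mol: by so much this step's barrier moves from M06-2X/def2-TZVP, 88.7 kcal/mol, to ωB97M-V/def2-TZVP, 88.8 kcal/mol. Among the 135 steps of its class computed alike the median move is +0.7 kcal/mol; between -1.7 kcal/mol and +2.5 kcal/mol lie eight of ten: this step lies inside that span. Add the class's median to a barrier at M06-2X/def2-TZVP: in eight of ten or more of these steps the sum lay within 2.4 kcal/mol of the barrier at ωB97M-V/def2-TZVP; on a next step of the class allow for as much. For this step too the sum came within the allowance: 89.4 kcal/mol, 0.6 kcal/mol from its barrier at ωB97M-V/def2-TZVP; taken as it is, the barrier at M06-2X/def2-TZVP misses that at ωB97M-V/def2-TZVP by 0.1 kcal/mol; this step is one of the 135 steps counted.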